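`C[N:4]([C:8](c1cccnc1)=[O:2])[Si:1](C)(C)C`

What happens to the silyl shift from nitrogen to oxygen when the hydrogen on C8 is swapped for a 3-pyridyl ring?

Let us begin with what the drawing shows. Here is the 3-pyridyl member as a reaction: `C[N:4]([C:8](c1cccnc1)=[O:2])[Si:1](C)(C)C>>C/[N:4]=[C:8](\c1cccnc1)[O:2][Si:1](C)(C)C`. In the reactant the trimethylsilyl group sits on N4, and N4 also carries a methyl group and C8. C8 carries O2 and the 3-pyridyl ring. The hydrogen member, `C[N:4]([CH:8]=[O:2])[Si:1](C)(C)C`, is drawn with the same atoms around silicon, and with a hydrogen on C8 in place of the ring.

In the step Si1-O2 forms and Si1-N4 breaks. N4-C8 rises to a double bond and C8-O2 drops to a single bond. The varied group stands directly on C8, a reacting atom, and it has no bond to silicon.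

What might a chemist look for from the structures alone? The forecaster reasoned that a flat ring on C8 would have to sit near the methyl group on N4 and the methyl groups on silicon. The forecaster expected the ring either to twist and forfeit conjugation with the carbonyl or to stay flat and pay a price. A hydrogen on C8 should cost nothing of the kind. Beyond that, the forecaster reasoned that the ring would be mildly electron-withdrawing and that O2 would be a slightly poorer nucleophile toward silicon. The forecaster judged that the placing of the ring would weigh heavier than this. The forecaster concluded that the hydrogen member would have the lower barrier, and it guessed a size for the gap.

For the energies, the level is ωB97M-V/def2-TZVP//B3LYP-D3(BJ)/def2-SVP in the gas phase and the energies are given in electronic energy, unless something else is named; a barrier is counted from the reactant at its lowest located minimum. The blind forecast that the hydrogen member would have the lower barrier does not hold: the barrier in electronic energy above the reactant at its lowest located minimum at ωB97M-V/def2-TZVP//B3LYP-D3(BJ)/def2-SVP in the gas phase for the hydrogen member, 18.8 kcal/mol, is higher than that for the 3-pyridyl member, 15.0 kcal/mol. Now the gap. The blind forecast of 2.0 kcal/mol for the gap by which the hydrogen member would lie below the other, both barriers taken in electronic energy above the reactant at its lowest located minimum at ωB97M-V/def2-TZVP//B3LYP-D3(BJ)/def2-SVP in the gas phase, came out 5.8 kcal/mol too large. Set side by side, the barrier in electronic energy above the reactant at its lowest located minimum at ωB97M-V/def2-TZVP//B3LYP-D3(BJ)/def2-SVP in the gas phase of the 3-pyridyl member lies 3.8 kcal/mol below that of the hydrogen member.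

Next come the transition states. Bond orders are Wiberg bond orders in the IAO basis, at B3LYP-D3(BJ)/def2-SVP. The change sits on C8, and the two bonds at silicon are the ones to ask about next: Si1-O2 and Si1-N4. Here the two members are about the same in the Si1-O2 distance, the Si1-N4 distance, the mean share of their change in bond order that the two forming and breaking bonds have made and the synchronicity, all at the transition state. As for the place on the path, the transition state is central in both members.

Where the step ends, the reaction energy in electronic energy between the separate, relaxed molecules of the two sides at ωB97M-V/def2-TZVP//B3LYP-D3(BJ)/def2-SVP in the gas phase for the hydrogen member, 1.6 kcal/mol, and that for the 3-pyridyl member, 1.8 kcal/mol, are about the same. A second pair of barriers stands beside these: the barrier in electronic energy above the reactant at its lowest located minimum at B3LYP-D3(BJ)/def2-SVP in the gas phase for the hydrogen member, 21.4 kcal/mol, is higher than that for the 3-pyridyl member, 16.8 kcal/mol.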